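`C[N-:2][N+:1]#[C:5]c1ccc([N+](=O)[O-])cc1.[CH:7]#[CH:6]>>C[n:2]1[n:1][c:5](-c2ccc([N+](=O)[O-])cc2)[cH:7][cH:6]1`

`C[N-:2][N+:1]#[C:5]C(F)(F)F.[CH:7]#[CH:6]>>C[n:2]1[n:1][c:5](C(F)(F)F)[cH:7][cH:6]1`

Each of the two reactions drawn here, read from left to right, is a 1,3-dipolar cycloaddition of a nitrile imine to an alkyne.

The single change between the two structures is the group on C5: a 4-nitrophenyl group in the 4-nitrophenyl member, a trifluoromethyl group in the trifluoromethyl member. In both cases the group is attached directly to C5, an atom that takes part in one of the new bonds. In the 4-nitrophenyl group, a benzene ring is joined to C5 through one ring carbon, and the nitro group stands on the opposite ring carbon. In the trifluoromethyl group, one carbon bearing three fluorine atoms is joined to C5.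

The rest of the drawing is common to both members. The nitrile imine is a chain running from C5 through N1 to N2. C5 and N1 are joined by a triple bond as drawn, N1 carries the positive formal charge, and N2 carries the negative formal charge and a methyl group. The second molecule is acetylene, with C7 and C6 joined by a triple bond and one hydrogen on each carbon.

Two bonds form, C5-C7 and N2-C6, and no bond is drawn as breaking. C5-N1 and C7-C6, both triple as drawn in the reactants, become bonds of the new ring. Each product is a pyrazole, a five-membered ring of N2, N1, C5, C7 and C6, with the methyl group on N2, the varied group on C5 and a hydrogen on each of C7 and C6.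

A barrier means, for both members, the height above the separated molecules; the energies at both levels rest on the geometries optimised at B3LYP-D3(BJ)/def2-SVP; all barriers here are electronic energies in the gas phase; at 1.0 kcal/mol or less a gap counts as too close to call.

The 4-nitrophenyl member comes to a barrier of 8.9 kcal/mol at B3LYP/def2-SVP, the trifluoromethyl member to one of 7.5 kcal/mol, a gap of 1.4 kcal/mol with the trifluoromethyl member as the lower.

At B3LYP-D3(BJ)/def2-SVP the calculation gives 3.6 kcal/mol for the 4-nitrophenyl member and 3.2 kcal/mol for the trifluoromethyl member: 0.4 kcal/mol apart, and so too close to call.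

From B3LYP/def2-SVP to B3LYP-D3(BJ)/def2-SVP the 4-nitrophenyl member's barrier moves by -5.3 kcal/mol and the trifluoromethyl member's by -4.3 kcal/mol; with its sign, as the trifluoromethyl member's barrier less the 4-nitrophenyl member's, the gap reads -1.4 kcal/mol and then -0.4 kcal/mol: a move of 1.0 kcal/mol.

Across 35 counted pairs of 56 reactions in this class, by size, the median move is 6.2 kcal/mol for a barrier and 0.8 kcal/mol for a gap, and eight gaps of ten move by 1.0 kcal/mol or less; among the 21 pairs with a called gap at B3LYP/def2-SVP the order is the same at B3LYP-D3(BJ)/def2-SVP for 15, the other way round for none and too close to call for 6; this pair is among those counted.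

For a further pair of this class, the gap at B3LYP/def2-SVP carries over to B3LYP-D3(BJ)/def2-SVP as it is, within 1.0 kcal/mol in eight cases of ten; the barriers themselves move at least twice as far: 6.2 kcal/mol in the median against 0.8 kcal/mol; the 1.0 kcal/mol comes from the spread of the gaps' moves and holds nothing of the error of either level.

Here the gap moves by 1.0 kcal/mol and so lies within the 1.0 kcal/mol that eight of ten keep; the pair's order, called at B3LYP/def2-SVP, comes too close to call at B3LYP-D3(BJ)/def2-SVP.

How often such an estimate holds was counted on some computed cases of the class; for further cases it may hold less often.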